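Bonds to make and break, by atom label, start from this drawing: `CC(=O)OC[C@:1]1([F:4])[N:8]=[N:7]1>>CC(=O)OC[C:1][F:4].[N:8]#[N:7]`. As drawn, from left to right, this step is a loss of dinitrogen from a diazirine to a carbene. C1-N8 and C1-N7 break, and the drawing marks no bond as newly made. The reactant holds a three-membered ring of C1, N8 and N7, with a double bond between the two nitrogens. C1 also bears the fluorine F4 and a methylene carbon, and that methylene carries the single-bonded oxygen of an acetate ester, whose carbonyl carbon bears a methyl group. N8 and N7 end up as dinitrogen, a separate molecule drawn with a triple bond between them. The other product is the carbene, where C1 is drawn with two bonds, one to F4 and one to the methylene carbon. The barriers told here are electronic energies, all at B3LYP-D3(BJ)/def2-SVP; barriers are heights above the reactant at its lowest located minimum; the structures are the gas-phase ones throughout, and a solvent model is laid on them in single-point calculations. From a conductor-like polarizable continuum model of acetonitrile to the SMD (solvation model based on density) continuum model of acetonitrile this step's barrier goes from 35.2 kcal/mol to 36.0 kcal/mol; that makes a shift of +0.8 kcal/mol. Across the 105 steps counted in this class, the median of the shifts is +0.6 kcal/mol, and +0.1 kcal/mol to +1.0 kcal/mol is the span of eight in ten; this step, itself counted, lies within that span. Where a further step of this class comes in, add 0.6 kcal/mol to the value in the conductor-like model of acetonitrile, and the result estimates that step's barrier in the SMD model of acetonitrile; the margin on that is 0.5 kcal/mol, the span's greatest distance from the median; the margin is on the shift alone, not on how true either model is; at 0.5 kcal/mol the margin is over half of the median's 0.6 kcal/mol: the rule says which way the barrier shifts rather than how far. Worked through for this step, 35.2 kcal/mol plus 0.6 kcal/mol equals 35.8 kcal/mol; in the SMD model of acetonitrile the calculation finds 36.0 kcal/mol, and that leaves 0.2 kcal/mol, inside the margin; without the 0.6 kcal/mol of the rule the gap is 0.8 kcal/mol.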